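Let us put the chloro reaction on the board: `CC(=O)[N-:2]/[N+:5](C)=[N:6]/C.Cl[C:1]#[CH:9]>>CC(=O)[N:2]1[N:5](C)[N:6](C)[C:1](Cl)=[CH:9]1`. Read the left side to begin with. In `C/[N:6]=[N+:5](\C)[N-:2]C(C)=O` the acetyl group sits on N2, which carries the formal negative charge; N5 carries the formal positive charge and a methyl group, and N6 carries the other methyl group. In `[CH:9]#[C:1]Cl` C9 bears a hydrogen and C1 bears the chlorine. Two new bonds form, N6-C1 and N2-C9, and the three nitrogens end up with C1 and C9 in the five-membered ring of `CC(=O)[N:2]1[CH:9]=[C:1](Cl)[N:6](C)[N:5]1C`. The other reaction uses `[CH:9]#[C:1]C`, with a methyl group on C1 in place of the chlorine, and the same partner. We call the two the chloro member and the methyl member. The change stands on C1 itself, an atom that takes on a new bond.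

What would one expect from the drawings alone? The forecaster pictured the three-nitrogen unit as an electron-rich dipole. The forecaster reasoned that its filled orbital would donate into the empty pi orbital of the alkyne. Chlorine should pull that empty orbital down, while methyl should push it up. Chlorine should also make C9 the more electrophilic end for N2 to attack. The forecaster concluded that the chloro member would have the lower barrier. It also guessed a size for the gap between the two.

For the energies, the level is ωB97M-V/def2-TZVP//B3LYP-D3(BJ)/def2-SVP in the gas phase and the energies are given in electronic energy, unless something else is named; a barrier is counted from the separated molecules. As to the ranking of the two members, the blind forecast that the chloro member would have the lower barrier holds: the barrier in electronic energy above the separated molecules at ωB97M-V/def2-TZVP//B3LYP-D3(BJ)/def2-SVP in the gas phase for the methyl member, 13.8 kcal/mol, is higher than that for the chloro member, 11.6 kcal/mol. The blind forecast of 2.5 kcal/mol for the gap by which the chloro member would lie below the other, both barriers taken in electronic energy above the separated molecules at ωB97M-V/def2-TZVP//B3LYP-D3(BJ)/def2-SVP in the gas phase, came out 0.3 kcal/mol too large, which counts as a hit. Stated for the two structures on the board, the barrier in electronic energy above the separated molecules at ωB97M-V/def2-TZVP//B3LYP-D3(BJ)/def2-SVP in the gas phase of the chloro member lies 2.2 kcal/mol below that of the methyl member. A second pair of numbers stands beside these: the barrier in electronic energy above the separated molecules at B3LYP-D3(BJ)/def2-SVP in the gas phase for the methyl member, 8.2 kcal/mol, is higher than that for the chloro member, 6.0 kcal/mol. Where does each step end? The reaction energy in electronic energy between the separate, relaxed molecules of the two sides at ωB97M-V/def2-TZVP//B3LYP-D3(BJ)/def2-SVP in the gas phase for the methyl member, -64.5 kcal/mol, is higher than that for the chloro member, -67.2 kcal/mol.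

Now we go to the transition states, with a word on the bookkeeping: bond orders are Wiberg bond orders in the IAO basis, at B3LYP-D3(BJ)/def2-SVP. We begin at the atom that carries the change, C1, and its new bond to N6. The two members are about the same in the N6-C1 distance, the share of its change in bond order that N6-C1 has made and the share of its change in bond order that N2-C9 has made, all at the transition state. At the other end of the alkyne stands C9, with its hydrogen, and the bond to ask about there is N2-C9. N2-C9 at the transition state of the methyl member, 2.15 Å, is shorter than that bond at the transition state of the chloro member, 2.22 Å. Within the methyl member, N6-C1 at the transition state of the methyl member, 2.18 Å, and N2-C9, 2.15 Å, are about the same. N2-C9 and N6-C1 are about equally far along at the transition state of the methyl member. Turning to the chloro member, N6-C1 at the transition state of the chloro member, 2.18 Å, is shorter than N2-C9, 2.22 Å. At the transition state of the chloro member, N6-C1 and N2-C9 are about equally far along. Along the path as a whole, the transition state is early in both members.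

How does the N2-C9 distance at the transition state go along with the barrier in this pair?

In this pair the lower barrier in electronic energy above the separated molecules at ωB97M-V/def2-TZVP//B3LYP-D3(BJ)/def2-SVP in the gas phase goes with the longer N2-C9 distance at the transition state.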